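Which groups sit on the atoms that react? You can read that off the drawing: `CO/[CH:4]=[CH:8]/[CH:2]=[CH2:5].N#C[C:9]#[CH:1]>>CO[C@@H:4]1[CH:8]=[CH:2][CH2:5][C:9](C#N)=[CH:1]1`. As drawn, from left to right, this step is a Diels-Alder reaction with an alkyne as the dienophile.

Look at the left side. The diene is a chain of four carbons, C4, C8, C2 and C5, with double bonds C8-C4 and C5-C2. At one end of the chain, C4 bears a methoxy group and one hydrogen; at the other, C5 is a methylene end with two hydrogens. The methoxy group and C2 are drawn on opposite sides of C8-C4. And the alkyne? C9 and C1 share the triple bond, C9 bears a cyano group, and C1 bears one hydrogen. What do you find on the right side? One molecule, with a six-membered ring of carbons. Two bonds form: C5-C9 and C4-C1. Which bonds are gone? None breaks outright, but C8-C4 and C5-C2 each drop to a single bond, C2-C8 rises to a double bond, and the triple bond C9-C1 is a double bond in the product. C4 is now a ring carbon with four single bonds, drawn with a defined configuration, and C5 is a ring methylene.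

Both levels are run on one set of geometries, from B3LYP-D3(BJ)/def2-SVP; the energies are electronic, in the gas phase; reaction energies are differences between the separate, relaxed molecules of the two sides. This step's reaction energy is -53.5 kcal/mol at B3LYP/def2-SVP and -60.8 kcal/mol at B3LYP-D3(BJ)/def2-SVP: the reaction energy shifts by -7.3 kcal/mol. For this class (121 counted steps), the median shift is -8.6 kcal/mol and eight of ten fall between -10.8 kcal/mol and -6.9 kcal/mol; this step, one of those counted, lies inside that span. As to a further step of the class, the class's rule gives that step's reaction energy at B3LYP-D3(BJ)/def2-SVP as the one at B3LYP/def2-SVP less 8.6 kcal/mol, with a margin of 2.2 kcal/mol, as far as that span reaches from the median; the margin tells how well the one level can stand in for the other in this class, not how accurate either is. On this step: -53.5 kcal/mol less 8.6 kcal/mol gives -62.1 kcal/mol; the value computed at B3LYP-D3(BJ)/def2-SVP is -60.8 kcal/mol, 1.3 kcal/mol away, inside the margin.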